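The cyanomethyl member is drawn as `C[N+:6](=[CH2:8])[C-:3](C(F)(F)F)[C:7](CC#N)=[O:9]>>C[N:6]1[CH2:8][O:9][C:7](CC#N)=[C:3]1C(F)(F)F`, and the propyl member as `CCC[C:7]([C-:3](C(F)(F)F)[N+:6](C)=[CH2:8])=[O:9]>>CCC[C:7]1=[C:3](C(F)(F)F)[N:6](C)[CH2:8][O:9]1`. The two reactions shown share their class: either one, taken from left to right as drawn, is a ring closure of an acyl azomethine ylide to a 4-oxazoline.

Both members share one core and one set of atom labels. On the left-hand side stands an open-chain ylide: N6 bears a methyl group, carries a positive formal charge and is double-bonded to the methylene carbon C8. N6 is also attached to C3, which carries a negative formal charge and bears a trifluoromethyl group. C3 is attached to the carbonyl carbon C7, whose double bond goes to O9. On the right-hand side stands a neutral cyclic molecule. This molecule holds a five-membered ring. Its ring atoms, in sequence, are N6, C8, O9, C7 and C3. The new bond is C8-O9, which closes the ring. N6-C8 drops to a single bond, C7-O9 drops to a single bond, and C3-C7 rises to a double bond; the two formal charges are gone. The one group changed is the substituent on C7: cyanomethyl in the cyanomethyl member, propyl in the propyl member. On the left-hand side it sits on the carbonyl carbon, and on the right-hand side on a ring carbon of the new double bond: on both sides, directly on an atom whose bonds change. A methylene carbon links the cyano group of the cyanomethyl member to C7.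

Only the level changes; the reaction energies stay electronic and in the gas phase; for both members the reaction energy is taken between the reactant and the product, each at its lowest located minimum, right-hand side less left-hand side; the structures of reactants and products were optimised once, at B3LYP-D3(BJ)/def2-SVP, and both levels use them; lower means further towards the negative; at 1.0 kcal/mol or less apart, two reaction energies are too close to call. At B3LYP-D3(BJ)/def2-SVP the cyanomethyl member shows a reaction energy of -7.8 kcal/mol, the propyl member one of -11.6 kcal/mol; the two differ by 3.8 kcal/mol, with the propyl member the lower. At ωB97M-V/def2-TZVP the reaction energy of the cyanomethyl member is -13.6 kcal/mol and that of the propyl member -17.5 kcal/mol; the propyl member's reaction energy is the lower of the two, by 3.9 kcal/mol. On paper, the propyl member's reaction forwards and the cyanomethyl member's backwards add up to an exchange, whose energy is the propyl member's reaction energy less the cyanomethyl member's. The shifts from B3LYP-D3(BJ)/def2-SVP to ωB97M-V/def2-TZVP are -5.8 kcal/mol (the cyanomethyl member) and -5.9 kcal/mol (the propyl member); with its sign, the difference is -3.8 kcal/mol before and -3.9 kcal/mol after the change, 0.1 kcal/mol apart. For 30 counted pairs from 33 reactions of the class, a pair's difference changes by a median of 0.7 kcal/mol, against 6.4 kcal/mol for a reaction energy alone, both as sizes; in eight pairs out of ten the change is 1.1 kcal/mol or less; of 23 pairs with a lower member at B3LYP-D3(BJ)/def2-SVP, that member is still the lower at ωB97M-V/def2-TZVP in 17, the other one in none, and the call is too close in 6; this pair was itself counted for the class. If a further pair from the class is to be judged, take the difference at ωB97M-V/def2-TZVP to be its value at B3LYP-D3(BJ)/def2-SVP: within 1.1 kcal/mol of that value eight times out of ten; in 17 of the 23 ranked pairs the lower member stays the same; for a single reaction energy the median shift is 6.4 kcal/mol: at least twice a difference's 0.7 kcal/mol; whether either level is right in itself, these counts do not say. This pair's own difference changes by 0.1 kcal/mol between the two settings, within the rule's 1.1 kcal/mol; and the propyl member keeps the lower reaction energy from B3LYP-D3(BJ)/def2-SVP to ωB97M-V/def2-TZVP.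

How often such an estimate holds was counted on some computed cases of the class; for further cases it may hold less often.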